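Bonds to make and break, by label, for `CC(=O)OCc1ccc(/[N:9]=[C:8](\C)[N:4]=[N+:3]=[N-:2])cc1>>CC(=O)OCc1ccc(-[n:9]2[c:8](C)[n:4][n:3][n:2]2)cc1`: N9-N2 is the one bond to make, and no bond breaks as drawn. Everything else is a reshuffle of bond orders along a chain of five atoms. Walking along it: N9 carries the aryl ring and is double-bonded to C8. C8 carries the methyl group and is singly bonded to N4. N4 opens the azide group, N3 is its central atom with the formal plus charge, and N2 is its terminal atom with the formal minus charge.

The two ends of the chain are N9 and N2, so joining them closes a ring. The product is a tetrazole: a five-membered ring of four nitrogens and one carbon. It is drawn with no formal charge at any atom, so the plus and minus of the azide group are gone. Reactant and product are isomers, so no atom enters or leaves. N9 and N2 each get a new neighbour, and every other atom of the chain keeps the neighbours it had. N9 keeps its aryl ring and C8 keeps its methyl group. C8-N4 gains double-bond character. N9-C8 starts as the drawn double bond and ends as a ring bond. N4-N3 and N3-N2 start inside the azide group and end as ring bonds too. The para position of the aryl ring bears a methylene joined to the oxygen of an acetate ester, and no bond of that group takes part.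

How high is the saddle point between these two structures? Each number in a solvent rests on single points at the gas-phase geometries, in electronic energy at B3LYP-D3(BJ)/def2-SVP, and is set against the gas phase; the barrier is counted from the minimum at the reactant end of the path; up to 0.5 kcal/mol counts as about the same. For this ring closure the calculation gives a barrier of 14.2 kcal/mol in the gas phase. In acetonitrile the conductor-like model lowers the barrier by 0.6 kcal/mol and SMD lowers it by 1.3 kcal/mol. In toluene the conductor-like model lowers the barrier by 0.3 kcal/mol and SMD lowers it by 1.0 kcal/mol: the first counts as about the same as in the gas phase. Between the two solvents in the conductor-like model the barrier differs by 0.3 kcal/mol, which counts as about the same. By charge is meant the IAO charge. The labelled atoms are the five chain atoms N9, C8, N4, N3 and N2, that is, the imine nitrogen, its carbon and the three azide nitrogens as drawn in the reactant; at them N9-N2 forms, C8-N4 gains double-bond character, and the orders of N9-C8, N4-N3 and N3-N2 change. The labelled atoms bear 0.26 e less charge, whatever its sign, at the transition state than at the reactant end of the path. In every 100 steps computed alike whose labelled atoms bear over 0.10 e less charge, signs aside, at the transition state, acetonitrile in the conductor-like model lowers the barrier in 30, raises it in 35 and leaves it about the same in 35: this step belongs to the 30 with the lower barrier; in SMD acetonitrile lowers this step's barrier.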